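`CN1[CH2:3][CH:6]=[CH:7][CH2:8]1>>Cn1[cH:3][cH:6][cH:7][cH:8]1.[H][H]`

`CN1[CH2:3][CH:6]=[C:7](c2ccoc2)[CH2:8]1>>Cn1[cH:3][cH:6][c:7](-c2ccoc2)[cH:8]1.[H][H]`

Read from left to right, both reactions drawn here are of one class: each is a loss of dihydrogen from a five-membered ring (a 1,4-elimination across the ring).

One group separates the two reactants: C7 bears a hydrogen atom in the hydrogen member and a 3-furyl group, a furan ring joined through one of its carbons, in the 3-furyl member. Each reactant is otherwise the same molecule, a ring of one nitrogen and four carbons with a methyl group on the nitrogen, methylene carbons at C3 and C8, and a carbon-carbon double bond between C6 and C7. The same changes are drawn for both members. H3 leaves C3 and H8 leaves C8, so H3-C3 and C8-H8 break, and H3-H8 forms, joining those two atoms as dihydrogen. Within the ring, C6-C7 drops to a single bond, while C3-C6 and C7-C8 rise to double bonds. C7 belongs to none of the three bonds that form or break; it is next to C8, which parts with H8, and C6 lies between C7 and C3. The furan ring keeps its bonds as drawn. Besides dihydrogen, each reaction gives a pyrrole ring with the methyl group on nitrogen, bearing hydrogen at C7 in the hydrogen member and the 3-furyl group at C7 in the 3-furyl member.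

The barriers are given in electronic energy, in the gas phase; no lower barrier is named where the two lie within 1.0 kcal/mol; the zero of both barriers is the reactant at its lowest located minimum; one set of geometries, from B3LYP-D3(BJ)/def2-SVP, serves both levels. At M06-2X/def2-TZVP one finds a barrier of 48.1 kcal/mol for the hydrogen member and of 50.4 kcal/mol for the 3-furyl member; the gap is 2.3 kcal/mol, and the lower barrier is the hydrogen member's. At ωB97M-V/def2-TZVP, the hydrogen member has a barrier of 47.4 kcal/mol and the 3-furyl member one of 49.4 kcal/mol, a gap of 2.0 kcal/mol with the hydrogen member as the lower. Set against M06-2X/def2-TZVP, ωB97M-V/def2-TZVP moves the hydrogen member's barrier by -0.7 kcal/mol and the 3-furyl member's by -1.0 kcal/mol; with its sign, as the 3-furyl member's barrier less the hydrogen member's, the gap reads +2.3 kcal/mol and then +2.0 kcal/mol: a move of 0.3 kcal/mol. For the 247 pairs counted in this class, which 215 reactions make up, 1.1 kcal/mol is the median size of a barrier's move and 0.1 kcal/mol that of a gap's; eight of ten gaps move by 0.2 kcal/mol or less; the order that is called at M06-2X/def2-TZVP, in 92 pairs, stands at ωB97M-V/def2-TZVP in 80, is turned round in none and is too close to call in 12; the class's count takes in this pair too. As for a further pair of this class, the gap at M06-2X/def2-TZVP carries over to ωB97M-V/def2-TZVP as it is, within 0.2 kcal/mol in eight cases of ten; the barriers themselves move at least twice as far: 1.1 kcal/mol in the median against 0.1 kcal/mol; the 0.2 kcal/mol comes from the spread of the gaps' moves and says nothing of the error of either level. Here the gap moves by 0.3 kcal/mol, which is beyond the allowance of 0.2 kcal/mol; the order of the two holds, with the hydrogen member the lower at M06-2X/def2-TZVP as at ωB97M-V/def2-TZVP.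

How often such an estimate holds was counted on some computed cases of the class; for further cases it may hold less often.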